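One bond has to form in `c1([C@@H]2NC(=O)N(S(=O)(c3c[c:1]c(c(C)c3C)N(C(OCC)=O)C[CH:9]=[CH2:6])=O)C2)ccccc1>>c1([C@H]2CN(S(=O)(=O)c3c[c:1]4c(c(c3C)C)N(C[C@@H:9]4[CH2:6])C(OCC)=O)C(N2)=O)ccccc1`: C9-C1, which joins the radical carbon C1 of the benzene ring to C9, the inner carbon of the allyl group. No bond breaks as drawn, and C6-C9 turns into a single bond, which leaves C6 as a methylene end carrying the radical in the product. As drawn, the step is an attack of an aryl radical on an allyl group that closes a five-membered ring. The ring carbon next to C1 bears the nitrogen, and that nitrogen carries the ethoxycarbonyl group as well as the allyl group, whose methylene links it to C9. The other ring neighbour of C1 bears a hydrogen, and the next carbon along carries the sulfonyl group with its phenyl-substituted cyclic urea; two methyl groups fill the remaining ring positions. How long are the two changing bonds at the saddle point, how do those distances compare with the drawn structures on either side, how large is the barrier, and where does the step come out? The calculation finds C9-C1 of length 2.31 Å at the transition state, beside C6-C9 of length 1.34 Å at the transition state. The intact alkene unit shows a C6-C9 length of 1.32 Å at the path's start. The closed structure shows C9-C1 at 1.52 Å at the end of the path, beside C6-C9 measuring 1.48 Å at the path's end. Now the energies: values are gas-phase free energy (low modes after Grimme, 1 atm and 298 K), measured from the minimum at the start of the path. The origin of the energies and structures is a neural network potential named OrbMol v2. The ring closure has a barrier that comes to 2.7 kcal/mol. The balance of the step is a reaction energy of -34.0 kcal/mol from start to end of the path. The barrier belongs to one starting conformer. The potential was built to copy ωB97M-V/def2-TZVPD.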